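Which bonds have to be made and broken in `COc1cccc([C:6]2=[CH:9][C@@H:7]3O[C@H:8]2[CH:3]=[CH:1]3)c1>>COc1cccc([C:6]#[CH:9])c1.o1[cH:7][cH:1][cH:3][cH:8]1`, and how high is the barrier of this step? As drawn, from left to right, this step is a retro-Diels-Alder loss of an alkyne from a 7-oxanorbornadiene to a furan.

The two bonds to be broken are C7-C9 and C8-C6, and no bond forms between atoms that start out unbonded. Four other bonds change order: C7-C1 rises to a double bond, C3-C8 rises to a double bond, C1-C3 drops to a single bond, and C6-C9 rises to a triple bond.

The reactant `COc1cccc([C:6]2=[CH:9][C@H:7]3[CH:1]=[CH:3][C@@H:8]2O3)c1` is bicyclic. Its six-membered carbon ring runs through C6, C9, C7, C1, C3 and C8 in that order, and one oxygen atom bridges C7 and C8. These two bridgehead carbons are stereocentres. Each bears one hydrogen and is bonded to the bridging oxygen; C7 also has C9 and C1 as neighbours, and C8 has C6 and C3. C1 and C3 share one double bond of the ring, and each bears one hydrogen. C6 and C9 share the other double bond. C9 bears one hydrogen, while C6 bears an aryl ring with a methoxy group meta to C6. No bond in that aryl ring or its methoxy group changes, and the bond from C6 to the ring stays in place.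

Two molecules come out of the step. In `[CH:9]#[C:6]c1cccc(OC)c1` the new triple bond ends in C9 with its hydrogen, and C6 keeps the aryl ring. `[cH:3]1[cH:1][cH:7]o[cH:8]1` is a five-membered ring of four carbons and one oxygen. The former bridging oxygen now lies in that ring between C7 and C8, each of which keeps its hydrogen, and both stereocentres are gone.

Gas phase, electronic energies, barriers from the reactant at its lowest located minimum; the geometries come from B3LYP-D3(BJ)/def2-SVP. 35.5 kcal/mol at B3LYP-D3(BJ)/def2-SVP, 33.9 kcal/mol at B3LYP-D3(BJ)/def2-TZVP: this step's barrier moves by -1.6 kcal/mol between the two. Of its class 153 steps are computed alike: for them that move has a median of -1.6 kcal/mol, and eight of ten lie between -2.4 kcal/mol and -1.2 kcal/mol: this step lies inside that span. A next step of this class computed alike: its barrier at B3LYP-D3(BJ)/def2-SVP plus the class's median, give or take 0.8 kcal/mol, is what to expect at B3LYP-D3(BJ)/def2-TZVP: it held in eight of ten or more of these steps. Held against this step: the sum, 33.9 kcal/mol, lies 0.0 kcal/mol from the barrier at B3LYP-D3(BJ)/def2-TZVP, 33.9 kcal/mol: inside the allowance. This step's barrier is better taken from ωB97M-V/def2-TZVP, which on the same geometries gives 41.9 kcal/mol.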